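`CO[C:2](=[CH2:6])/[CH:4]=[CH:3]/OC.N#C[C:9]#[C:5]C#N`

Methoxy groups sit on C2 and C3 of the diene `[CH2:6]=[C:2](/[CH:4]=[CH:3]/OC)OC`, C6 is a bare methylene end, and each alkyne carbon of `N#C[C:9]#[C:5]C#N`, C5 and C9, bears a cyano group. The step as drawn is `CO[C:2](=[CH2:6])/[CH:4]=[CH:3]/OC.N#C[C:9]#[C:5]C#N>>CO[C:2]1=[CH:4][C@H:3](OC)[C:5](C#N)=[C:9](C#N)[CH2:6]1`. The step drawn here, read from left to right, is a Diels-Alder reaction with an alkyne as the dienophile. Two bonds form, C6-C9 and C3-C5, and they close the six-membered ring of `CO[C:2]1=[CH:4][C@H:3](OC)[C:5](C#N)=[C:9](C#N)[CH2:6]1`. C2-C4 rises to a double bond, while C6-C2 and C4-C3 drop to single bonds and C5-C9 drops from a triple to a double bond.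

From the structures one would expect the methoxy groups to raise the highest occupied orbital of the diene. The cyano groups should lower the empty orbital of the alkyne. The forecaster reasoned that this pairing would bring the barrier down from that of an unactivated pair. An alkyne was thought to be a somewhat less eager partner than an alkene, and that should temper the lowering. The methoxy group on C3 should add a bit of resistance to closing C3-C5. For the reaction energy the forecaster expected a negative value because two pi bonds would be traded for two sigma bonds. Lost conjugation in the diene and the alkyne should cost something, but the forecaster judged the new ring to be a relaxed one.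

The setting, unless another is named: electronic energy, ωB97M-V/def2-TZVP//B3LYP-D3(BJ)/def2-SVP, the gas phase, with a barrier measured from the separated molecules. The calculation gives a barrier of 11.7 kcal/mol above the separated molecules, in electronic energy at ωB97M-V/def2-TZVP//B3LYP-D3(BJ)/def2-SVP in the gas phase. The blind forecast of 12.0 kcal/mol for the barrier in electronic energy above the separated molecules at ωB97M-V/def2-TZVP//B3LYP-D3(BJ)/def2-SVP in the gas phase lies 0.3 kcal/mol over the calculated value and counts as a hit.

The same saddle point carries other numbers when the kind of energy changes. The first change leads to a barrier of 12.7 kcal/mol above the separated molecules, in electronic energy with zero-point energy at ωB97M-V/def2-TZVP//B3LYP-D3(BJ)/def2-SVP in the gas phase. The enthalpy of activation is the enthalpy difference between the saddle point and the separated molecules, which includes zero-point and thermal energy as well as the pressure-volume term. That quantity stands as a barrier of 12.2 kcal/mol above the separated molecules, in enthalpy at ωB97M-V/def2-TZVP//B3LYP-D3(BJ)/def2-SVP in the gas phase. The next kind of energy brings a barrier of 23.6 kcal/mol above the separated molecules, in free energy (harmonic, 1 atm) at ωB97M-V/def2-TZVP//B3LYP-D3(BJ)/def2-SVP in the gas phase. A separate treatment of the low modes leads to a barrier of 24.4 kcal/mol above the separated molecules, in free energy (low modes after Grimme, 1 atm) at ωB97M-V/def2-TZVP//B3LYP-D3(BJ)/def2-SVP in the gas phase. The standard state is the remaining choice, and it brings a barrier of 21.7 kcal/mol above the separated molecules, in free energy (harmonic, 1 M) at ωB97M-V/def2-TZVP//B3LYP-D3(BJ)/def2-SVP in the gas phase. With both choices made, the figure is a barrier of 22.5 kcal/mol above the separated molecules, in free energy (low modes after Grimme, 1 M) at ωB97M-V/def2-TZVP//B3LYP-D3(BJ)/def2-SVP in the gas phase.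

The structures can also stay fixed while the energy is taken from other methods. Keeping the structures of the saddle point and of the minima on both sides as B3LYP-D3(BJ)/def2-SVP gave them, the barrier in electronic energy above the separated molecules in the gas phase is 5.0 kcal/mol at B3LYP-D3(BJ)/def2-SVP, 3.4 kcal/mol at B3LYP-D3(BJ)/6-31G(d), 2.9 kcal/mol at PBE0-D3(BJ)/def2-SVP, 11.2 kcal/mol at ωB97X-D/def2-TZVP and 11.7 kcal/mol at ωB97M-V/def2-TZVP. With B3LYP-D3(BJ)/def2-SVP as the reference, B3LYP-D3(BJ)/6-31G(d)//B3LYP-D3(BJ)/def2-SVP gives a barrier, counted from the separated molecules, that is 1.6 kcal/mol lower, in electronic energy in the gas phase. With B3LYP-D3(BJ)/def2-SVP as the reference, PBE0-D3(BJ)/def2-SVP//B3LYP-D3(BJ)/def2-SVP gives a barrier, counted from the separated molecules, that is 2.1 kcal/mol lower, in electronic energy in the gas phase. With B3LYP-D3(BJ)/def2-SVP as the reference, ωB97X-D/def2-TZVP//B3LYP-D3(BJ)/def2-SVP gives a barrier, counted from the separated molecules, that is 6.2 kcal/mol higher, in electronic energy in the gas phase.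

The step ends in the ring. The path has a reaction energy of -57.6 kcal/mol between the minima at the two ends of the path, in electronic energy at ωB97M-V/def2-TZVP//B3LYP-D3(BJ)/def2-SVP in the gas phase. The structures' own method yields a reaction energy of -50.4 kcal/mol between the minima at the two ends of the path, in electronic energy at B3LYP-D3(BJ)/def2-SVP in the gas phase. The step also has a reaction energy of -65.0 kcal/mol between the separate, relaxed molecules of the two sides, in electronic energy at ωB97M-V/def2-TZVP//B3LYP-D3(BJ)/def2-SVP in the gas phase. The blind forecast of -51.0 kcal/mol for the reaction energy in electronic energy between the separate, relaxed molecules of the two sides at ωB97M-V/def2-TZVP//B3LYP-D3(BJ)/def2-SVP in the gas phase lies 14.0 kcal/mol over the calculated value.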